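Here is the step: `CCC(=O)[C:8]#[N+:2][S-:1].[CH2:5]=[O:9]>>CCC(=O)[C:8]1=[N:2][S:1][CH2:5][O:9]1`. Partner A is `CCC(=O)[C:8]#[N+:2][S-:1]`, which bears S1, N2 and C8, and partner B is `[CH2:5]=[O:9]`, which bears C5 and O9. I start with the frontier orbitals. Partner A has the HOMO of partner A at -6.5 eV at B3LYP-D3(BJ)/def2-SVP and the LUMO of partner A at -2.7 eV at B3LYP-D3(BJ)/def2-SVP. Partner B has the HOMO of partner B at -7.4 eV at B3LYP-D3(BJ)/def2-SVP and the LUMO of partner B at -1.3 eV at B3LYP-D3(BJ)/def2-SVP. Which pairing of orbitals lies closer? The gap from the HOMO of partner A to the LUMO of partner B at B3LYP-D3(BJ)/def2-SVP, 5.3 eV, is larger than the gap from the HOMO of partner B to the LUMO of partner A at B3LYP-D3(BJ)/def2-SVP, 4.7 eV. I move on to the drawing.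

The step drawn here, read from left to right, is a 1,3-dipolar cycloaddition of a nitrile sulfide to a carbonyl group.

Now I read the bonds. Two bonds form: C8-O9 and S1-C5. The product has a five-membered ring. C8-N2 is drawn triple on the left and double on the right. O9-C5 drops to a single bond. C8 carries a carbonyl group, and that carbonyl carries an ethyl group. S1 carries the formal negative charge, and N2 carries the formal positive charge. How long are the new bonds at the saddle point? How far has each come? Does the path run in one stage or in more? Where does the saddle point lie between the two ends?

I take the lengths next. The transition state has 1.98 Å for C8-O9 and 2.52 Å for S1-C5 at the transition state. The product end has a C8-O9 distance of 1.37 Å at the product end of the path and an S1-C5 distance of 1.87 Å. Now I need a scale for progress. Charges are IAO charges and bond orders are Wiberg bond orders in the IAO basis, at B3LYP-D3(BJ)/def2-SVP. C8-O9 has covered 28% of the way to its product bond order at the transition state, and S1-C5 has covered 38% of the way to its product bond order. On average the two forming bonds stand at 33% of their change in bond order. This is an early transition state. Along the path the bonds change in one stage.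

I turn to energy. What follows is electronic energy at ωB97M-V/def2-TZVP on geometries from B3LYP-D3(BJ)/def2-SVP in the gas phase, with each barrier counted from the complex of the two partners, wherever nothing else is named. What does it cost to bend each partner into shape? The electronic distortion energy of partner A at B3LYP-D3(BJ)/def2-SVP in the gas phase, 17.1 kcal/mol, is larger than that of partner B, 5.0 kcal/mol. What do the bent partners get back from each other? I find an electronic interaction energy of -22.8 kcal/mol between the two distorted partners at the transition state at B3LYP-D3(BJ)/def2-SVP in the gas phase. How high is the barrier? The calculation puts the step at a barrier of 8.8 kcal/mol above the complex of the two partners, in electronic energy at ωB97M-V/def2-TZVP//B3LYP-D3(BJ)/def2-SVP in the gas phase. Where does the step end? In the calculation, it ends with a reaction energy of -36.7 kcal/mol between the minima at the two ends of the path, in electronic energy at ωB97M-V/def2-TZVP//B3LYP-D3(BJ)/def2-SVP in the gas phase.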